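Let us write the step on the board and read its bonds off the drawing: `COC[S:4]C.Fc1ccc([C:9](=[O:3])[O:5][OH:7])cc1>>COC[S@@:4](C)=[O:7].Fc1ccc([C:9]([OH:3])=[O:5])cc1`. Two bonds have to be made, S4-O7 and H7-O3, and two have to be broken, O7-H7 and O7-O5. O7 is the atom that changes partners: it starts between O5 and H7 and ends on S4, the sulfur that carries a methyl group and a methoxymethyl group. H7 travels from O7 to O3, the carbonyl oxygen of the same molecule. C9 keeps both of its oxygens, yet their roles swap: O5-C9 rises to a double bond and C9-O3 drops to a single bond. The fluorinated ring stays as drawn on both sides. As drawn, from left to right, this step is an oxidation of a sulfide or thiophene at sulfur by a peracid.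

Now our questions for the board. How high is the saddle point of this step? From where do we count that height, given two partners that can meet in a complex? And how far does the number move if we keep the structures and change only the method?

We need a convention for the energies: the level is ωB97M-V/def2-TZVP//B3LYP-D3(BJ)/def2-SVP in the gas phase and the energies are given in electronic energy, unless something else is named; a barrier is counted from the separated molecules. On that footing the calculation has a barrier in electronic energy above the separated molecules at ωB97M-V/def2-TZVP//B3LYP-D3(BJ)/def2-SVP in the gas phase that comes to 16.0 kcal/mol.

Let us turn to the zero. The minimum at the reactant end of the path is the complex, and it offers a starting point of its own. The same saddle point, counted from there, stands at a barrier in electronic energy above the complex of the two partners at ωB97M-V/def2-TZVP//B3LYP-D3(BJ)/def2-SVP in the gas phase that comes to 21.2 kcal/mol. How far apart do the two zeros lie at the level of the geometries themselves? Counted from the complex of the two partners the barrier in electronic energy at B3LYP-D3(BJ)/def2-SVP in the gas phase is 10.3 kcal/mol higher than counted from the separated molecules. Keep basis-set superposition in mind: with a double-zeta basis, partners that sit close use each other's basis functions, so the complex and the saddle point both come out a few kcal/mol too low relative to the separated molecules.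

Next we hold every structure still and let only the method vary. What does each level give? With the saddle point and the minima on both sides kept as optimised at B3LYP-D3(BJ)/def2-SVP, the barrier in electronic energy above the separated molecules in the gas phase comes to 4.3 kcal/mol at B3LYP-D3(BJ)/def2-SVP, 8.8 kcal/mol at B3LYP/6-31G(d), 5.7 kcal/mol at B3LYP-D3(BJ)/def2-TZVP, 14.6 kcal/mol at ωB97X-D/def2-SVP and 16.0 kcal/mol at ωB97M-V/def2-TZVP. We can also read these as shifts against the level of the geometries, one at a time. Beginning at the start of that row, in electronic energy in the gas phase, the change from B3LYP-D3(BJ)/def2-SVP to B3LYP/6-31G(d)//B3LYP-D3(BJ)/def2-SVP raises the barrier, counted from the separated molecules, by 4.5 kcal/mol. Next along, in electronic energy in the gas phase, the change from B3LYP-D3(BJ)/def2-SVP to B3LYP-D3(BJ)/def2-TZVP//B3LYP-D3(BJ)/def2-SVP raises the barrier, counted from the separated molecules, by 1.4 kcal/mol. For the third, in electronic energy in the gas phase, the change from B3LYP-D3(BJ)/def2-SVP to ωB97X-D/def2-SVP//B3LYP-D3(BJ)/def2-SVP raises the barrier, counted from the separated molecules, by 10.3 kcal/mol.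

Where does the step lead, once the sulfur holds its oxygen and the acid holds its hydrogen? The path has a -39.5 kcal/mol reaction energy in electronic energy between the minima at the two ends of the path at B3LYP-D3(BJ)/def2-SVP in the gas phase. The calculation finds a -50.7 kcal/mol reaction energy in electronic energy between the minima at the two ends of the path at ωB97M-V/def2-TZVP//B3LYP-D3(BJ)/def2-SVP in the gas phase.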